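The methoxy member: `O=c1o[cH:3][c:9](-c2ccccc2)[cH:4][cH:2]1.CO[C:1]#[CH:8]>>CO[C:1]1=[CH:8][C@H:3]2OC(=O)[C@@H:2]1[CH:4]=[C:9]2c1ccccc1`. The trifluoromethyl member: `O=c1o[cH:3][c:9](-c2ccccc2)[cH:4][cH:2]1.FC(F)(F)[C:1]#[CH:8]>>O=C1O[C@@H:3]2[C:9](c3ccccc3)=[CH:4][C@H:2]1[C:1](C(F)(F)F)=[CH:8]2`.

The pair shown is made of two reactions of a single class: from left to right as drawn, a Diels-Alder reaction of a 2-pyrone with an alkyne each time.

One group separates the two structures: C1 of the alkyne bears a methoxy group in the methoxy member, joined through its oxygen, and a trifluoromethyl group in the trifluoromethyl member, joined through its carbon. The left-hand side of each reaction holds two separate molecules: the same phenyl-substituted pyrone, with its ring atoms C2, C3, C4 and C9, and a terminal alkyne, C1-C8, with a hydrogen on C8. The right-hand side of each holds one bicyclic molecule. The ring oxygen and the carbonyl carbon of the pyrone now form a two-atom bridge between C3 and C2, and the phenyl group is on C9.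

Two bonds form, in both reactions alike: C2-C1 and C3-C8. No bond breaks, and every pair of atoms bonded on the left-hand side is still bonded on the right-hand side. C2-C4 and C9-C3 each drop to a single bond, and C4-C9 rises to a double bond. C1-C8, drawn as a triple bond on the left-hand side, is drawn as a double bond on the right-hand side.

The varied group stands directly on an atom whose bonds change. On the left-hand side it is on C1, at one end of the triple bond. On the right-hand side it is on C1 again, which now also carries the new bond to C2.

One definition serves both members: right-hand side less left-hand side, taken between the separate, relaxed molecules of the two sides; the four reaction energies are computed at B3LYP-D3(BJ)/def2-SVP for the gas phase; the four numbers rest on the structures optimised at B3LYP-D3(BJ)/def2-SVP, on which the harmonic frequencies are computed at the same level; lower means further towards the negative; at 1.0 kcal/mol or less apart, two reaction energies are too close to call; the conditions behind a free energy are an ideal gas at 1 atm for each molecule, and 298.15 K; two molecules end as one in both reactions: translation and rotation are given up for vibration, a loss of entropy that the free energy counts and the electronic energy does not.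

Taken in electronic energy, the reaction energy is -49.9 kcal/mol in the methoxy member's case and -46.4 kcal/mol in the trifluoromethyl member's: a difference of 3.5 kcal/mol, and the methoxy member lies lower.

The methoxy member has a reaction energy of -31.5 kcal/mol in free energy, the trifluoromethyl member one of -29.1 kcal/mol: a difference of 2.4 kcal/mol, and the methoxy member lies lower.

On paper, the trifluoromethyl member's reaction forwards and the methoxy member's backwards add up to an exchange, whose energy is the trifluoromethyl member's reaction energy less the methoxy member's.

The shifts from electronic energy to free energy are +18.4 kcal/mol (the methoxy member) and +17.3 kcal/mol (the trifluoromethyl member): the difference goes from +3.5 kcal/mol to +2.4 kcal/mol, a change of 1.1 kcal/mol.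

In this class, where 533 pairs of 315 reactions are counted, one reaction energy shifts by 17.9 kcal/mol and a pair's difference by 0.6 kcal/mol (median sizes); in eight pairs out of ten the difference changes by 1.9 kcal/mol at most; a lower member is named in electronic energy in 414 pairs; in free energy that member stays lower in 359, gives way in 2, and the call is too close in 53; this pair was itself counted.

For one more pair from the class, take the difference in free energy to be its value in electronic energy: within 1.9 kcal/mol of that value eight times out of ten; the ranking is kept in 359 of 414 ranked pairs; one reaction energy alone shifts by 17.9 kcal/mol in the median, at least double the 0.6 kcal/mol of a difference; the counts compare one setting with the other and give no verdict on the harmonic treatment.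

The rule, applied to this pair, misses by 1.1 kcal/mol, within the 1.9 kcal/mol allowed; in electronic energy as in free energy, the lower reaction energy belongs to the methoxy member.

How often such an estimate holds was counted on some computed cases of the class; for further cases it may hold less often.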